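The drawing `COC[C:1](=[O:2])[SiH3:5]>>COC[C:1][O:2][SiH3:5]` puts three groups on C1: the carbonyl oxygen O2, joined by a double bond; a silyl group with Si5 as its silicon, which bears three hydrogen atoms; and a methoxymethyl group, whose methylene carbon is the neighbour of C1 and carries the ether oxygen. As drawn, from left to right, this step is a 1,2-shift of silicon from carbon to oxygen in an acylsilane. In the reactant, C1 is the sole partner of O2; both structures are neutral and acyclic. Between the two structures, Si5-O2 forms and Si5-C1 breaks. C1-O2 drops to a single bond. The product is drawn as a carbene: C1 holds two bonds, one to O2 and one to the methylene carbon, and carries no hydrogen atom. O2 stands between C1 and Si5 in that structure. One level serves throughout, B3LYP-D3(BJ)/def2-SVP, and the energies are electronic; a barrier is counted from the reactant at its lowest located minimum; the structures are the gas-phase ones throughout, and a solvent model is laid on them in single-point calculations. From the gas phase to a conductor-like polarizable continuum model of toluene this step's barrier goes from 39.7 kcal/mol to 39.9 kcal/mol; the shift with the change of medium is +0.2 kcal/mol. With 105 steps of this class counted, the same change of medium shifts the barrier by +0.5 kcal/mol in the median, and by +0.1 kcal/mol to +0.9 kcal/mol in eight of ten; this step belongs to those counted and lies within that span. With a further step of the class in view, add 0.5 kcal/mol to its barrier in the gas phase to estimate the one in the conductor-like model of toluene, the margin being 0.4 kcal/mol (so far does the span reach from its median); what the margin covers is the shift's spread among the counted steps, not a model's error; the margin of this class is larger than half of its median shift (0.4 kcal/mol against 0.5 kcal/mol): in eight of ten counted steps the barrier shifts the same way, by +0.1 kcal/mol at one end and +0.9 kcal/mol at the other. This step's barrier by the rule is 39.7 kcal/mol plus 0.5 kcal/mol, which is 40.2 kcal/mol, beside 39.9 kcal/mol computed in the conductor-like model of toluene, a distance of 0.3 kcal/mol, inside the margin; had nothing been added, only 0.2 kcal/mol would lie between the two: this step is served better without the rule. B3LYP-D3(BJ)/def2-SVP puts this step's gas-phase barrier too high: on the same geometries ωB97M-V/def2-TZVP gives 32.2 kcal/mol.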